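Start at the reactant end of the path, where no bond has started to change, and take the whole step as drawn: `C[C@H:6]1[C:4](=O)[O:9][CH2:7][CH:5]=[C:1]1Cl>>C/[CH:6]=[C:1](\Cl)[CH:5]=[CH2:7].O=[C:4]=[O:9]`. The step drawn here, read from left to right, is a retro-hetero-Diels-Alder loss of carbon dioxide from a 3,6-dihydro-2-pyranone to a diene.

The ring on the left has six members, five carbons and one oxygen. Walk round it the way a chemist checks a substrate, atom by atom. C6 carries a methyl group and one hydrogen, and it is drawn with a set configuration. Its neighbour C4 is the carbonyl carbon of the cyclic ester, with its carbonyl oxygen outside the ring and O9 as the ester oxygen inside it. O9 is bonded to C7, a methylene carbon with two hydrogens. C7 is bonded to C5, which holds one hydrogen and is joined by the ring double bond to C1. C1 bears the chlorine and closes the ring by its bond to C6. The chlorine therefore stands on an alkene carbon, directly next to the carbon with the methyl group, and the ester carbonyl stands on the other side of that same methyl-bearing carbon. Every atom is neutral as drawn.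

Now the changes. Two ring bonds break, C6-C4 and C7-O9, and no new link appears between atoms that were apart. The two differ as drawn: C6-C4 joins two carbons, one of them the carbonyl carbon, while C7-O9 joins the methylene carbon to the ester oxygen.

Cutting those two bonds frees a three-atom piece, C4 with its two oxygens, and that piece is carbon dioxide, `O=[C:4]=[O:9]`. In it, O9-C4 rises to a double bond, and the carbonyl bond on the other side of C4 is drawn double at both ends of the step.

The remaining four ring carbons stay linked in the chain C6, C1, C5, C7, and they make up the diene `[CH2:7]=[CH:5]/[C:1](Cl)=[CH:6]/C`. C6-C1 rises to a double bond, C5-C7 rises to a double bond, and C1-C5 drops to a single bond. The drawn stereocentre at C6 is gone in this product, where C6 is an alkene carbon still bearing its methyl group. The chlorine ends up on C1, an inner carbon of the diene, and C7 becomes its methylene end.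

How far a bond has come means the share that it has made of its change in Wiberg bond order between the path's two ends; energies are electronic, at B3LYP-D3(BJ)/def2-SVP, in the gas phase, counted from the minimum at the reactant end of the path. The step has a barrier of 37.4 kcal/mol and a reaction energy of -2.3 kcal/mol. The saddle point in numbers: C6-C4 1.81 Å (bond order 0.58) and C7-O9 2.14 Å (bond order 0.29). On the mean the two breaking bonds have come 53% of their way at the saddle point; the 494 steps of its class computed alike show a median of 53%, eight of ten between 50% and 56%: this step lies inside that span. Up to a reaction energy of -0.4 kcal/mol, their median, these steps make up the half with the lower reaction energies, with saddle points at a median of 53%; the other half at 54%: within a point of each other: in this class the two halves do not part; this step is of the half with the lower reaction energies. Its class beside two others computed alike, in the order of their median reaction energies; each gives that median and the median of how far the bonds have come at the saddle points: a 1,3-dipolar cycloaddition of a nitrile ylide to an alkene, 171 steps: -61.9 kcal/mol, 23%; a 1,3-dipolar cycloaddition of a diazo compound to a nitrile, 61 steps: -9.4 kcal/mol, 33%; this step's class, 494 steps: -0.4 kcal/mol, 53%. Of every 100 steps of this step's class 0 have the bond in C6-C4's place further along at the saddle point, 100 the one in C7-O9's place, and in 0 the two are level or no call can be made; in this step C7-O9 is the further along. Within 3 points of the median of this step's class: there lie eight of ten or more of its steps, and so much a next step of the class has to allow for. At the more reliable ωB97M-V/def2-TZVP the median reaction energy for the 1,3-dipolar cycloaddition of a nitrile ylide to an alkene would be about -70 kcal/mol in place of -61.9 kcal/mol.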